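Student: When chloroketene meets cyclobutene, which of the new bonds closes first, and how high is the barrier?

Let us start with what the drawings show. The first partner is `O=[C:7]=[CH:1]Cl`. Its carbon C7 sits in the middle of a cumulated chain, doubly bonded to oxygen on one side and to C1 on the other. C1 carries a chlorine and a hydrogen. The second partner is `C1C[CH:2]=[CH:6]1`, a four-membered ring whose double bond joins C2 and C6, each of which is also tied to a methylene group. In the product `O=[C:7]1[C@@H:1](Cl)[C@@H:2]2CC[C@H:6]12` the bond C1-C2 forms and the bond C7-C6 forms, so a second four-membered ring is fused onto the one already there. C1-C7 drops to a single bond and C6-C2 drops to a single bond, while the carbonyl group on C7 remains.

What would one expect from these structures alone? The forecaster reasoned that C7 is the electrophilic atom of the ketene, with the oxygen drawing density away from it. It reasoned that C7 would therefore engage the alkene first, and that C1-C2 would close only afterwards. The forecaster judged that the second bond would scarcely exist at the saddle point, so it expected an early transition state. The forecaster pictured a path in two stages, in which the closure of C1-C2 would come as a separate stage beyond the barrier. The forecaster thought that the chlorine and the small-ring alkene should both make the partners more reactive, so it expected a moderate barrier.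

Now we walk along the path. Two conventions are needed beforehand: energies are given in electronic energy at B3LYP-D3(BJ)/def2-SVP in the gas phase, unless something else is named, and a barrier is counted from the complex of the two partners; and by bond order is meant the Wiberg bond order in the IAO basis, by charge the IAO charge.

Look at the two carbon-carbon contacts near the start of the stretch: at 1% of the stretch of the path in which the bonds change the electronic energy at B3LYP-D3(BJ)/def2-SVP in the gas phase is 6.5 kcal/mol above the complex of the two partners, with C1-C2 at 2.87 Å (bond order 0.02), C7-C6 at 2.42 Å (0.09).

Where does the top of the climb lie? In the calculation the transition state comes at 33% of the stretch of the path in which the bonds change. On its position, the blind forecast that the transition state would be early does not hold: judged by how far the bond changes have come, the transition state is central.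

Next, look at the same two contacts just past the saddle point: at 51% of the stretch of the path in which the bonds change the electronic energy at B3LYP-D3(BJ)/def2-SVP in the gas phase is 14.9 kcal/mol above the complex of the two partners, with C1-C2 at 2.48 Å (bond order 0.44), C7-C6 at 1.59 Å (0.81).

Do the two bonds change side by side? C7-C6 reaches half of its change at 29% of the stretch of the path in which the bonds change, whereas C1-C2 reaches half of its change at 57% of that stretch. As for the sequence, the blind forecast that C7-C6 would change before C1-C2 along the path holds: along the path C1-C2 lags behind C7-C6. The forecast that the path would run in two stages does not hold: the path runs in one stage.

That leaves your second question, the height. The path's own level yields a barrier of 17.4 kcal/mol in electronic energy above the complex of the two partners at B3LYP-D3(BJ)/def2-SVP in the gas phase. A single-point energy on the same geometries gives a barrier of 21.7 kcal/mol in electronic energy above the complex of the two partners at ωB97M-V/def2-TZVP//B3LYP-D3(BJ)/def2-SVP in the gas phase. For the height of the climb, the blind forecast of 20.0 kcal/mol for the barrier in electronic energy above the complex of the two partners at B3LYP-D3(BJ)/def2-SVP in the gas phase lies 2.6 kcal/mol over the calculated value.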